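Start with what stays the same: every bond, every ring and both chlorine atoms remain in place on either side of this step, and the drawing at the start serves for the end as well. Here is the molecule: `Clc1ccc2[nH][cH:10][c:7]([c:4]2[cH:9]1)-[c:2]1[cH:6]n(C)c[c:3]1[C@@]1(c2cc(ccc2N([CH2:1]1)C)Cl)C`. Now find C2-C7, the bond joining a pyrrole ring at C2 to an indole ring system at C7. What kind of motion is this? The motion is a biaryl-type turn through the plane. Which atoms flank the bond? Next to the axis, C4 belongs to a fused ring, C10 bears a hydrogen, C3 bears a branched alkyl carbon and C6 bears a hydrogen. Where do the figures below come from? Both geometries and energies come from a neural network potential named OrbMol v2.

The forecaster began at C3, whose fully substituted ring carbon looked as bulky as a tertiary butyl group, and judged that this neighbour dominated the motion, while C6 on the other flank bore only H6. On the indole side it saw C10 with only H10, and C4 as the ring-fusion carbon whose neighbouring H9 projected toward the bond. It therefore chose the flat form in which the bulky group pressed against H10 and H6 pressed against the C4 and H9 region, judging this the gentler passage because the bulky group avoided the benzo edge of the indole. It reasoned that pentagonal rings splayed their substituents outward, easing the contact, and that the quaternary centre could turn its ring methylene bearing H1, or a gap between groups, toward H10. It pictured the C2–C7 bond stretching and both rings bending out of plane, with H6 against H9 costing little and the bulky group against H10 adding much more. It also suspected that the minimum gained some attraction from the indole stacking against the chlorinated benzo ring, an attraction lost on passage, and that the flat form regained only a little conjugation. It settled on a moderate barrier and a strongly twisted start.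

What does the calculation give you? Barriers count from the first minimum, in gas-phase electronic energy. The passage costs a climb of 7.3 kcal/mol to the saddle point. The path started from one initial conformer. The forecast of 10.0 kcal/mol for the barrier was 2.7 kcal/mol too high. Where does the step come to rest? The step ends 1.6 kcal/mol above its start, leaving a return barrier of 5.7 kcal/mol. The potential was trained to match ωB97M-V in def2-TZVPD.

How far does the axis turn? The twist about C2-C7 is about 85° at the outset, 3° at the top and about 80° at the finish. The guess for the twist at the start, 65°, lay about 20° too narrow. Which atoms meet at the top? At the top C3 faces C10 and C6 faces C4. The torsion C3-C2-C7-C4 measures -177° at the top. How tight do those meetings get? Where C3 passes C10, H1···H10 closes to 2.25 Å at the top, and where C6 passes C4, H6···H9 closes to 1.86 Å at the top. Does the bond itself stretch? C2-C7 is 1.47 Å at all three points. Does the angle beside it open? The angle C3-C2-C7 runs from 127° at the outset to 131° at the top and to 128° at the finish. One last limit on all of this remains for you to keep in mind. The passage with C3 facing C4 was not computed.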